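How high is the barrier of this step, and how much does that number differ from one level of theory to the next?

Let us go through it patiently. In `CC(C)[C:3]1=[C:6](C)[CH2:9]S[CH2:4]1>>CC(C)[c:3]1[c:6](C)[cH:9]s[cH:4]1.[H][H]` the bonds to watch are H4-C4 and C9-H9, which break, and H4-H9, which forms. Now read the ring. C9 and C4 are the two ring carbons joined to sulfur, and each of them gives up one hydrogen, while C3 carries the isopropyl group and C6 the methyl group. As drawn, C4-C3 rises to a double bond, C6-C9 rises to a double bond, and C3-C6 drops to a single bond. The step drawn here, read from left to right, is a loss of dihydrogen from a five-membered ring (a 1,4-elimination across the ring).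

The saddle point and the minima on both sides were optimised at B3LYP-D3(BJ)/def2-SVP, and each further level in this answer is a single point on those geometries. That leaves your question in three parts. How high does the saddle point stand above the reactant? What is the energy between the two sides of the step? And how far does each number move once those geometries go to another level?

Before any number, one convention: unless the sentence names something else, read every energy as electronic energy at B3LYP-D3(BJ)/def2-SVP in the gas phase and every barrier as measured from the reactant at its lowest located minimum. The calculation gives a barrier that comes to 60.1 kcal/mol above the reactant at its lowest located minimum, in electronic energy at B3LYP-D3(BJ)/def2-SVP in the gas phase. Between the two sides lies a reaction energy that comes to 15.9 kcal/mol between the separate, relaxed molecules of the two sides, in electronic energy at B3LYP-D3(BJ)/def2-SVP in the gas phase.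

The first single point changes the basis set alone, to B3LYP-D3(BJ)/def2-TZVP. It yields a barrier that comes to 60.3 kcal/mol above the reactant at its lowest located minimum, in electronic energy at B3LYP-D3(BJ)/def2-TZVP//B3LYP-D3(BJ)/def2-SVP in the gas phase. For the two sides it has a reaction energy that comes to 13.3 kcal/mol between the separate, relaxed molecules of the two sides, in electronic energy at B3LYP-D3(BJ)/def2-TZVP//B3LYP-D3(BJ)/def2-SVP in the gas phase. From B3LYP-D3(BJ)/def2-SVP to B3LYP-D3(BJ)/def2-TZVP//B3LYP-D3(BJ)/def2-SVP the barrier, counted from the reactant at its lowest located minimum, moves by 0.2 kcal/mol: the two values count as about the same; both barriers are in electronic energy in the gas phase.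

The next single point keeps that basis set and takes another functional, PBE0-D3(BJ)/def2-TZVP. Here the step has a barrier that comes to 59.5 kcal/mol above the reactant at its lowest located minimum, in electronic energy at PBE0-D3(BJ)/def2-TZVP//B3LYP-D3(BJ)/def2-SVP in the gas phase. The two sides are then separated by a reaction energy that comes to 16.9 kcal/mol between the separate, relaxed molecules of the two sides, in electronic energy at PBE0-D3(BJ)/def2-TZVP//B3LYP-D3(BJ)/def2-SVP in the gas phase. From B3LYP-D3(BJ)/def2-SVP to PBE0-D3(BJ)/def2-TZVP//B3LYP-D3(BJ)/def2-SVP the barrier, counted from the reactant at its lowest located minimum, moves by 0.6 kcal/mol: the two values count as about the same; both barriers are in electronic energy in the gas phase.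

Then comes M06-2X/6-311+G(d,p), where functional and basis set both differ from those of the optimisation. This single point yields a barrier that comes to 65.7 kcal/mol above the reactant at its lowest located minimum, in electronic energy at M06-2X/6-311+G(d,p)//B3LYP-D3(BJ)/def2-SVP in the gas phase. Its figure for the two sides is a reaction energy that comes to 17.4 kcal/mol between the separate, relaxed molecules of the two sides, in electronic energy at M06-2X/6-311+G(d,p)//B3LYP-D3(BJ)/def2-SVP in the gas phase. From B3LYP-D3(BJ)/def2-SVP to M06-2X/6-311+G(d,p)//B3LYP-D3(BJ)/def2-SVP the barrier, counted from the reactant at its lowest located minimum, rises by 5.6 kcal/mol; both barriers are in electronic energy in the gas phase.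

The remaining level is ωB97X-D/def2-SVP, which keeps the basis set of the optimisation and takes another functional. The step there carries a barrier that comes to 65.4 kcal/mol above the reactant at its lowest located minimum, in electronic energy at ωB97X-D/def2-SVP//B3LYP-D3(BJ)/def2-SVP in the gas phase. For the two sides we read a reaction energy that comes to 19.4 kcal/mol between the separate, relaxed molecules of the two sides, in electronic energy at ωB97X-D/def2-SVP//B3LYP-D3(BJ)/def2-SVP in the gas phase. From B3LYP-D3(BJ)/def2-SVP to ωB97X-D/def2-SVP//B3LYP-D3(BJ)/def2-SVP the barrier, counted from the reactant at its lowest located minimum, rises by 5.3 kcal/mol; both barriers are in electronic energy in the gas phase.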